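`O=S(=O)([N:5]1[CH2:4][CH2:1][C:6]([CH2:3]Sc2ccncc2)([CH2:7][CH2:8]1)[OH:2])c1c(Cl)cc(cc1)Cl`

A: On both sides of the step the same groups sit on the same atoms: the dichlorophenyl sulfonyl group on N5, and on C6 the hydroxyl and the arm that runs through C3 and a sulfur atom to a pyridine ring. The ring atoms also keep their order. Here is the molecule: `O=S(=O)([N:5]1[CH2:4][CH2:1][C:6]([CH2:3]Sc2ccncc2)([CH2:7][CH2:8]1)[OH:2])c1c(Cl)cc(cc1)Cl`

B: The atoms that move are the ring atoms themselves, C8-C7-C6-C1-C4-N5. No bond forms or breaks: this is a piperidine ring moving out of its chair.

A: Which chair does the step begin from?

B: The chair is the one in which O2 on C6 is axial and C3 on C6 is equatorial. The path starts from this chair, which need not be the lower one.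

A: How was the step computed?

B: Both energies and geometries were taken from OrbMol v2, a neural network potential.

A: Before the results, what did the forecaster make of the drawing, with no number in hand?

B: The forecaster started from the price a saturated ring paid to pass through a half-chair-like crest into a twist-boat, with near-eclipsing along several ring bonds. It then weighed N5, which its strongly withdrawing sulfonyl group left flattened and soft, with cheaper torsions and fewer hydrogens to eclipse than a carbon offered, and it took both to trim the barrier a little if the worst torsions lay near N5. C6 pulled the other way, for it was fully substituted and torsions about C6-C1 and C6-C7 eclipsed heavier groups, though the small axial O2 and the C3 arm, free to swing away, looked harmless at the crest. In the twist-boat it pictured C6 and N5 drawn towards each other across the ring, letting the hydroxyl on O2 lean to a sulfonyl oxygen in a hydrogen bond that offset part of the usual strain, while the start perhaps already held a weak contact between that hydroxyl and the sulfur. Relief of the axial contacts of O2 with hydrogens on C4 and C8 seemed to help a little as well. It therefore settled on a barrier a little under that of an all-carbon ring, and on a moderate climb to the end.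

A: What are the two ends of the step?

B: A chair stands at the start and a twist-boat at the end.

A: How faithful is the method behind the energies?

B: The potential imitates ωB97M-V with def2-TZVPD.

A: Then give me the energies.

B: Barriers count from the starting minimum, as gas-phase electronic energy. The path out of the chair crosses a barrier of 9.3 kcal/mol. One initial conformer stands behind the barrier.

A: And where does the step end?

B: The end lies 4.7 kcal/mol above the start. The twist-boat then sits behind a barrier of 4.6 kcal/mol for the way back.

A: What happens around N5, which carries the sulfonyl group?

B: In the chair the total of the bond angles around N5 is about 355°, at the saddle point 360°, in the twist-boat about 355°.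

A: How deep is the pucker of the ring along the path?

B: The ring's puckering amplitude reads 0.57 Å at the saddle point, against 0.53 Å in the chair and 0.78 Å in the twist-boat.

A: How did the forecast of the barrier fare?

B: The forecast of 9.5 kcal/mol for the barrier came out 0.2 kcal/mol too high.

A: And its figure for the two ends?

B: On end minus start the forecaster offered 4.0 kcal/mol, which is 0.7 kcal/mol too low.

A: Where does the path stop?

B: The opposite chair lies beyond this step and was not calculated.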